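Bonds to make and bonds to break, by label: what does `C[C:6]([CH:7]=[CH2:2])=[CH2:3].N#C[C:9]#[C:4]C#N>>C[C:6]1=[CH:7][CH2:2][C:9](C#N)=[C:4](C#N)[CH2:3]1` ask for at C2, C3, C4, C6, C7 and C9? As drawn, from left to right, this step is a Diels-Alder reaction with an alkyne as the dienophile.

How many bonds are new? Two have to be made, C2-C9 and C3-C4. Nothing is lost outright on either side of the arrow: each of the other four changes stays between the same two atoms.

Which molecule brings which atoms? The diene `[CH2:2]=[CH:7][C:6](=[CH2:3])C` is a chain of four carbons, C2, C7, C6 and C3, drawn with double bonds at C2-C7 and C6-C3 and a single bond at C7-C6. The alkyne `N#C[C:9]#[C:4]C#N` brings C9 and C4, joined by a triple bond.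

What sits at the reacting atoms? C2 and C3 are methylene ends. C7 carries one hydrogen, and C6 carries the methyl group, the one substituent of the diene. C9 and C4 each carry a cyano group. The carbon-nitrogen triple bonds of these groups are drawn unchanged on both sides of the arrow.

How do the two molecules join? C2 meets C9 and C3 meets C4, and at the saddle point the reacting atoms form a ring of six atoms. The inner atoms of the chain, C7 and C6, take part in no new bond to the alkyne.

What becomes of the old bonds? C2-C7 drops to a single bond, C6-C3 drops to a single bond, and C7-C6 rises to a double bond. C9-C4 drops from a triple to a double bond.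

What is new in the product `C[C:6]1=[CH:7][CH2:2][C:9](C#N)=[C:4](C#N)[CH2:3]1`? It has a six-membered carbon ring with two double bonds, C7-C6 and C9-C4. The cyano groups now stand on neighbouring ring atoms, and C2 and C3 are ring methylene groups, each lying between the two double bonds.

Geometries from B3LYP-D3(BJ)/def2-SVP; on them electronic energies in the gas phase, barriers from the separated molecules. The barrier of this step: 19.0 kcal/mol at B3LYP/def2-SVP; 10.8 kcal/mol at B3LYP-D3(BJ)/def2-SVP; the move, -8.2 kcal/mol. Of its class 78 steps are computed alike: for them that move has a median of -8.5 kcal/mol, and eight of ten lie between -9.8 kcal/mol and -7.3 kcal/mol: this step lies inside that span. What to allow for on a next step of this class computed alike: 1.3 kcal/mol around the barrier at B3LYP/def2-SVP with the class's median added, as in eight of ten or more of these steps. For this step too the sum came within the allowance: 10.5 kcal/mol, 0.3 kcal/mol from its barrier at B3LYP-D3(BJ)/def2-SVP.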